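`C[C:4]#[CH:2].FC(F)(F)c1cccc([S:3][OH:1])c1>>C/[CH:4]=[CH:2]/[S@:3](c1cccc(C(F)(F)F)c1)=[O:1]`

`C[C:4]#[CH:2].C1CCC([S:3][OH:1])C1>>C/[CH:4]=[CH:2]/[S@:3](C1CCCC1)=[O:1]`

The two reactions shown share their class: either one, taken from left to right as drawn, is a syn addition of a sulfenic acid to an alkyne over five centres, giving the vinyl sulfoxide.

The 3-(trifluoromethyl)phenyl member and the cyclopentyl member differ in one group, the substituent on S3: a 3-(trifluoromethyl)phenyl ring in the one, a cyclopentyl ring in the other. On the left-hand side of each reaction stand two molecules. One is the alkyne, whose terminal carbon C2 carries a hydrogen and whose inner carbon C4 carries a methyl group. The other is the sulfenic acid, in which S3 is bonded to the varied group and to O1, and O1 is bonded to H1. On the right-hand side stands one molecule, the vinyl sulfoxide. Two bonds are new there, C4-H1 and C2-S3, and the O1-H1 bond is gone. The triple bond between C4 and C2 on the left-hand side is drawn as a double bond on the right-hand side. The sulfur-oxygen bond, drawn single on the left-hand side, is drawn double on the right-hand side. On both sides the varied group stands directly on S3, an atom whose bonds change. In the 3-(trifluoromethyl)phenyl member, a carbon of the six-membered ring is bonded to S3, and the trifluoromethyl group stands further off, at the meta position of that ring. In the cyclopentyl member, a carbon of the saturated five-membered ring is bonded to S3.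

A difference of 1.0 kcal/mol or less is too close to call; above that, the lower reaction energy is the more negative or less positive one; the four numbers rest on the structures optimised at B3LYP-D3(BJ)/def2-SVP, on which the harmonic frequencies are computed at the same level; right-hand side less left-hand side, taken between the separate, relaxed molecules of the two sides: that is either member's reaction energy; neither the level nor the medium changes: each number is a reaction energy at B3LYP-D3(BJ)/def2-SVP in the gas phase; free energy is meant at 298.15 K, with each molecule as an ideal gas at 1 atm; both reactions join two molecules into one; the entropy lost with the free motion of two molecules enters only the free energy, with a plus sign. For the reaction energy in electronic energy the calculation returns -22.7 kcal/mol for the 3-(trifluoromethyl)phenyl member and -27.7 kcal/mol for the cyclopentyl member; the difference comes to 5.0 kcal/mol, and the lower value belongs to the cyclopentyl member. In free energy the 3-(trifluoromethyl)phenyl member shows a reaction energy of -9.0 kcal/mol, the cyclopentyl member one of -13.2 kcal/mol, so that the cyclopentyl member lies 4.2 kcal/mol lower. The difference, the cyclopentyl member's reaction energy less the 3-(trifluoromethyl)phenyl member's, is what a formal exchange would cost or give: the cyclopentyl member's reaction forwards together with the 3-(trifluoromethyl)phenyl member's backwards. On going from electronic energy to free energy the reaction energy of the 3-(trifluoromethyl)phenyl member shifts by +13.7 kcal/mol, the one of the cyclopentyl member by +14.5 kcal/mol; the difference between the two changes by 0.8 kcal/mol, from -5.0 kcal/mol to -4.2 kcal/mol. For this class the count runs over 217 pairs, which draw on 172 reactions: by size, reaction energies shift by 14.9 kcal/mol in the median and differences change by 0.4 kcal/mol; eight in ten differences change by no more than 0.8 kcal/mol; for the 144 pairs that can be ranked in electronic energy, the ranking in free energy is the same in 135, reversed in none and too close to call in 9; this pair was itself counted. On a further pair from this class, the difference in electronic energy is kept as the estimate in free energy, with 0.8 kcal/mol either way covering eight cases out of ten; the lower member stays the lower in 135 of 144 pairs that can be ranked; the 0.4 kcal/mol of a difference compares with 14.9 kcal/mol for a reaction energy on its own: at least double; what is measured is the change of the kind of energy, not the error of the harmonic treatment. This pair: a change of 0.8 kcal/mol in the difference, within the 0.8 kcal/mol that covers eight pairs in ten; and the cyclopentyl member keeps the lower reaction energy from electronic energy to free energy.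

How often such an estimate holds was counted on some computed cases of the class; for further cases it may hold less often.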